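I start with what the forecaster had. It saw the two drawn structures, the bonds that change, and the question. It saw no energy, no length and no bond order from any calculation.

The reactant is `[H]/N=[C:5](/C)[C@@H:1](C)/[C:3](C)=[N:7]/C`. The product is `[H]/N=[C:5](/C)[N:7](C)/[C:3](C)=[CH:1]\C`. I read the change off the drawings. C5 is an imine carbon with a methyl group. In the reactant it hangs on C1. In the product it hangs on N7. So C1-C5 breaks. C5-N7 forms. C1-C3 rises to a double bond. C3-N7 drops to a single bond. C5 has moved across the three atoms C1, C3 and N7. With C5 itself, the reacting atoms form a ring of four atoms at the transition state.

Now the forecaster's reasoning, kept short. The forecaster pictured one single migration, with no intermediate between the two ends. It reasoned that a shift of this kind is disfavoured by orbital symmetry, so the barrier should be high. The forecaster argued that the bond from C1 to C5 would have to be largely broken before the new bond to nitrogen could give much back. Against that, it thought that the lone pair on N7 and the methyl groups would ease the crossing somewhat. The barrier it guessed was a balance of these two sides. For the geometry, the forecaster pictured C5 about equally distant from C1 and N7. Both partial bonds should then be long, it reasoned, and roughly alike. From that near balance the forecaster concluded that the transition state would be central.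

That is the forecast. Now I go through the calculation, item by item.

I take the geometry to begin with. The bond that has to go starts from a C1-C5 distance of 1.53 Å at the reactant end of the path. The optimised saddle point shows a C1-C5 distance of 1.90 Å at the transition state. On this length, the forecast of 2.15 Å for C1-C5 was 0.25 Å too long.

Next the new bond. The saddle point has a C5-N7 distance of 1.57 Å. Its end value is a C5-N7 distance of 1.39 Å at the product end of the path. The blind forecast of 2.05 Å for C5-N7 at the transition state was 0.48 Å too long.

I check that this is a proper saddle point. It carries a single imaginary frequency of 473i cm-1. Which stretch moves in that mode? C1-C5 makes up 83% of the stretching of the two forming and breaking bonds in the imaginary mode, and C5-N7 makes up 17% of the stretching of the two forming and breaking bonds in the imaginary mode.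

Now the energy. I fix the convention once: barriers are counted from the minimum at the reactant end of the path; unless something else is named they are given in electronic energy, in the gas phase, at ωB97M-V/def2-TZVP//B3LYP-D3(BJ)/def2-SVP. The climb from the reactant comes out as a 54.7 kcal/mol barrier in electronic energy above the minimum at the reactant end of the path at ωB97M-V/def2-TZVP//B3LYP-D3(BJ)/def2-SVP in the gas phase. For the height of the climb, the blind forecast of 45.0 kcal/mol for the barrier in electronic energy above the minimum at the reactant end of the path at ωB97M-V/def2-TZVP//B3LYP-D3(BJ)/def2-SVP in the gas phase was 9.7 kcal/mol too low.

I also want the balance between the two ends. The computed path has a reaction energy in electronic energy between the minima at the two ends of the path at ωB97M-V/def2-TZVP//B3LYP-D3(BJ)/def2-SVP in the gas phase that comes to -1.4 kcal/mol.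

What remains is the look of the transition state. For that I need bond orders, and a word on what they mean: by bond order is meant the Wiberg bond order in the IAO basis, by charge the IAO charge, at B3LYP-D3(BJ)/def2-SVP. The two bonds of the migration show a bond order of 0.75 for C5-N7 at the transition state and a bond order of 0.55 for C1-C5. The other two bonds of the ring show a bond order of 1.13 for C1-C3 and a bond order of 1.59 for C3-N7.

How far along is each bond? C5-N7 has covered 66% of the way to its product bond order. C1-C5 has covered 44% of the way to its product bond order. As for the sequence, at the transition state, C1-C5 is less advanced than C5-N7. So the forecaster's guess that C1-C5 would have to be largely broken first does not hold. I take the mean as well: on average the two forming and breaking bonds stand at 55% of their change in bond order at the transition state. Where that places the saddle point on the path: the blind forecast that the transition state would be central holds: this is a central transition state.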